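`N#C[C:9]([CH:6]=[CH2:2])=[CH2:3].C1CC1[CH:7]=[O:4]>>N#C[C:9]1=[CH:6][CH2:2][C@@H:7](C2CC2)[O:4][CH2:3]1`

`C[C:9]([CH:6]=[CH2:2])=[CH2:3].C1CC1[CH:7]=[O:4]>>C[C:9]1=[CH:6][CH2:2][C@@H:7](C2CC2)[O:4][CH2:3]1`

Each of the two reactions drawn here, read from left to right, is a hetero-Diels-Alder reaction of a diene with a heterodienophile.

Same in both: one partner is cyclopropanecarbaldehyde, an aldehyde whose carbonyl carbon C7 carries a cyclopropyl ring and is double-bonded to O4. The other partner is a diene, a chain of four carbons running C2, C6, C9, C3, with C2-C6 and C9-C3 as its two double bonds and C6-C9 as the single bond between them. Also the same in both: two bonds form, C2-C7 and C3-O4, and no bond breaks as drawn. C2-C6, C9-C3 and C7-O4 each drop to a single bond, and C6-C9 rises to a double bond.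

The one thing that differs is the group on C9: the cyano member has a cyano group there, the methyl member a methyl group. C9 forms no new bond itself. It is an inner carbon of the diene, bonded directly to C3, one end of the new C3-O4 bond, and two bonds away from C2 by way of C6.

Each product is a dihydropyran: a ring of six atoms, O4, C3, C9, C6, C2 and C7, with the double bond between C6 and C9. The cyano or methyl group stays on C9, and the cyclopropyl ring stays on C7, now a stereocentre.

All barriers here are electronic energies from one level, B3LYP-D3(BJ)/def2-SVP; either member's barrier starts from the separated molecules; at 1.0 kcal/mol or less a gap counts as too close to call; one set of geometries, from the gas phase, serves both media. The members are compared by their exo transition states, and the endo ones are left out.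

The cyano member's barrier stands at 23.3 kcal/mol and the methyl member's at 26.3 kcal/mol in the gas phase, a gap of 3.0 kcal/mol with the cyano member as the lower.

In a conductor-like polarizable continuum model of acetonitrile one finds a barrier of 22.9 kcal/mol for the cyano member and of 27.2 kcal/mol for the methyl member; between the two lies a gap of 4.3 kcal/mol, the cyano member being the lower.

Between the gas phase and the conductor-like model of acetonitrile the two barriers move by -0.4 kcal/mol (the cyano member) and +0.9 kcal/mol (the methyl member); with its sign, as the methyl member's barrier less the cyano member's, the gap reads +3.0 kcal/mol and then +4.3 kcal/mol: a move of 1.3 kcal/mol.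

For the 501 pairs counted in this class, which 513 reactions make up, by size, the median move is 0.9 kcal/mol for a barrier and 0.6 kcal/mol for a gap, and eight gaps of ten move by 1.3 kcal/mol or less; the order that is called in the gas phase, in 350 pairs, stands in the conductor-like model of acetonitrile in 322, is turned round in none and is too close to call in 28; this pair is one of those counted.

For a further pair of this class, what the gap is in the gas phase serves as the estimate in the conductor-like model of acetonitrile, and 1.3 kcal/mol is what eight of ten keep within; a single barrier moves further, though by less than twice as much: 0.9 kcal/mol in the median against 0.6 kcal/mol; these numbers leave aside how near the continuum model comes to the truth.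

For this pair the gap's move is 1.3 kcal/mol: within the 1.3 kcal/mol of eight in ten; the pair's order holds: the cyano member has the lower barrier in the gas phase and in the conductor-like model of acetonitrile.

How often such an estimate holds was counted on some computed cases of the class; for further cases it may hold less often.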